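`C[C:1]1(C)[O:8][CH:7]=[C:4]1c1ccoc1`

Two methyl groups on C1, a furan ring on C4 and one hydrogen on C7: look for those in the drawing, `C[C:1]1(C)[O:8][CH:7]=[C:4]1c1ccoc1>>C[C:1](C)=[C:4](c1ccoc1)[CH:7]=[O:8]`. As drawn, from left to right, this step is a four-electron ring opening of a 2H-oxete. What is the reactant? It is a four-membered ring of C1, O8, C7 and C4, with a carbon-carbon double bond between C7 and C4 and with O8 standing between C1 and C7. The furan ring is attached to C4 through a carbon that is not adjacent to the furan oxygen. And what is the product? It is an open-chain aldehyde with C7 as its carbonyl carbon, attached to C4, and C1 now carries no oxygen: its neighbours are the two methyl carbons and C4. Which bonds change? O8-C1 breaks. O8-C7 rises to a double bond, C4-C1 rises to a double bond, and C7-C4 drops to a single bond. All barriers rest on electronic energies from B3LYP-D3(BJ)/def2-SVP; a solvent model enters by single points alone, on the geometries optimised in the gas phase; each barrier stands above the reactant at its lowest located minimum. From a conductor-like polarizable continuum model of acetonitrile to the SMD (solvation model based on density) continuum model of acetonitrile this step's barrier goes from 23.2 kcal/mol to 23.3 kcal/mol; the shift with the change of model is +0.1 kcal/mol. Taking the 318 counted steps of the class together, the shift of the barrier has +0.3 kcal/mol as its median and +0.1 kcal/mol to +0.5 kcal/mol as the span of eight in ten; this step belongs to those counted and lies at the lower edge of that span. For a further step that belongs to this class, its barrier in the conductor-like model of acetonitrile plus 0.3 kcal/mol stands for the one in the SMD model of acetonitrile, plus or minus 0.2 kcal/mol, the farthest that the span runs from its median; the margin is as wide as the shift scatters in the class and says nothing of a model's accuracy; more than half of the median shift is margin here (0.2 kcal/mol of 0.3 kcal/mol): the direction carries to a further step, the size much less so. Worked through for this step, 23.2 kcal/mol plus 0.3 kcal/mol equals 23.5 kcal/mol, and the calculation in the SMD model of acetonitrile has 23.3 kcal/mol, a distance of 0.2 kcal/mol, inside the margin; had nothing been added, only 0.1 kcal/mol would lie between the two: this step is served better without the rule.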